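The carbodiimide `c1cc([N:10]=[C:7]=[N:1]c2ccncc2)ccn1` has C7 as its central carbon, with a double bond to N10 on one side and a double bond to N1 on the other, and C7 carries no hydrogen. Each of these two nitrogens bears a pyridine ring, joined through the ring carbon opposite the ring nitrogen. The second molecule is formic acid, `[O:3]=[CH:9][OH:5]`: C9 carries one hydrogen, a double bond to O3 and a single bond to O5, and O5 holds H5.

What does the step make of these two molecules? The whole step reads `c1cc([N:10]=[C:7]=[N:1]c2ccncc2)ccn1.[O:3]=[CH:9][OH:5]>>c1cc([NH:10]/[C:7](=[N:1]/c2ccncc2)[O:3][CH:9]=[O:5])ccn1`.

The step drawn here, read from left to right, is an addition of a carboxylic acid to a carbodiimide over a ring of six, giving the O-acylisourea.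

Which bonds are new on the product side, and which are gone? Two bonds form: C7-O3 joins the doubly bonded oxygen of the acid to the central carbon, and N10-H5 puts the acidic hydrogen on one nitrogen of the carbodiimide. One bond breaks: O5-H5, with H5 passing from O5 to N10.

What becomes of the other bonds at the reacting atoms? O3-C9 drops to a single bond, and C9-O5 rises to a double bond. N10-C7 drops to a single bond.

What stands at the reacting atoms in the product? The product `c1cc([NH:10]/[C:7](=[N:1]/c2ccncc2)[O:3][CH:9]=[O:5])ccn1` is one molecule built from both partners. C7 has three neighbours: N10, which carries the former H5 and a pyridine ring; N1, doubly bonded and carrying the other pyridine ring; and O3, which links C7 to the formyl carbon C9.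

Each reaction energy is taken between the separate, relaxed molecules of the two sides; the energies are electronic, in the gas phase; both levels are run on one set of geometries, from B3LYP-D3(BJ)/def2-SVP. This step's reaction energy is -16.4 kcal/mol at M06-2X/def2-TZVP and -17.7 kcal/mol at ωB97M-V/def2-TZVP: the reaction energy shifts by -1.3 kcal/mol. Among the 71 steps counted for this class, the median shift is -1.1 kcal/mol, with eight of ten between -1.4 kcal/mol and -0.8 kcal/mol; among those counted, this step lies inside that span. With a further step of this class in hand, the estimate of the reaction energy at ωB97M-V/def2-TZVP is the value at M06-2X/def2-TZVP less 1.1 kcal/mol, usually to within 0.3 kcal/mol, that span's farthest reach from its median; what the margin covers is the shift's spread among the counted steps, not the error of either level. Applied to this step, the rule turns -16.4 kcal/mol into -17.5 kcal/mol (less 1.1 kcal/mol); the calculation at ωB97M-V/def2-TZVP has -17.7 kcal/mol; the two values lie 0.2 kcal/mol apart, inside the margin; taken over unchanged, the value at M06-2X/def2-TZVP would lie 1.3 kcal/mol from the one at ωB97M-V/def2-TZVP.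

How often such an estimate holds was counted on some computed cases of the class; for further cases it may hold less often.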